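Ethyl member: `C[Si](C)(C)[N:7]=[N+:9]=[N-:8].CC[C:5]#[CH:4]>>CC[c:5]1[n:8][n:9][n:7]([Si](C)(C)C)[cH:4]1`

Bromo member: `C[Si](C)(C)[N:7]=[N+:9]=[N-:8].Br[C:5]#[CH:4]>>C[Si](C)(C)[n:7]1[n:9][n:8][c:5](Br)[cH:4]1`

Each of the two reactions drawn here, read from left to right, is a 1,3-dipolar cycloaddition of an azide to an alkyne.

Both start from the same azide, trimethylsilyl azide, `C[Si](C)(C)[N:7]=[N+:9]=[N-:8]`: a linear chain of three nitrogens, with N7 carrying the silicon, N9 in the middle and N8 at the free end. Both also have the same alkyne core, C4 triple-bonded to C5, with one hydrogen on C4. Note to self: the labels mean the same atoms in both reactions. Two bonds form, N7-C4 and N8-C5, and they close a ring of five atoms: N7, N9, N8, C5, C4. No bond breaks outright. The triple bond C4-C5 ends up as a ring bond, and N7-N9 and N9-N8 end up as ring bonds too. The one change sits on C5, the alkyne carbon with no hydrogen: the ethyl member has an ethyl group there, the bromo member a bromine atom. This group stands directly on an atom that gains a new bond, N8-C5. Each product is a triazole, with the trimethylsilyl group on N7, a hydrogen on C4, and the ethyl group or the bromine on C5, next to N8.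

Two barriers that lie 1.0 kcal/mol or less apart count as too close to call; the level B3LYP-D3(BJ)/def2-SVP and the gas phase apply to every barrier here; both members' barriers are counted from the separated molecules; each structure is optimised at B3LYP-D3(BJ)/def2-SVP, and the harmonic frequencies are computed on it at the same level; 298.15 K and 1 atm, ideal gas, are the conditions of the free energies; two freely moving molecules have become one body at the saddle point, which trades translation and rotation for vibration, and the free energy counts this trade where the electronic energy does not.

In electronic energy the calculation gives 17.2 kcal/mol for the ethyl member and 17.4 kcal/mol for the bromo member: the two lie 0.2 kcal/mol apart, too close to call.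

In free energy, the ethyl member has a barrier of 29.8 kcal/mol and the bromo member one of 28.3 kcal/mol: the two lie 1.5 kcal/mol apart, and the bromo member has the lower barrier.

From electronic energy to free energy the ethyl member's barrier moves by +12.6 kcal/mol and the bromo member's by +10.9 kcal/mol; with its sign, as the bromo member's barrier less the ethyl member's, the gap reads +0.2 kcal/mol and then -1.5 kcal/mol: a move of 1.7 kcal/mol.

Across 420 counted pairs of 327 reactions in this class, the sizes of the moves have these medians: 12.5 kcal/mol for a barrier, 0.5 kcal/mol for a gap; for eight of ten gaps the move is 1.0 kcal/mol or less; the order that is called in electronic energy, in 226 pairs, stands in free energy in 165, is turned round in 3 and is too close to call in 58; this pair is one of those counted.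

When a further pair of the class is taken up, the gap in free energy is usually found within 1.0 kcal/mol of the gap in electronic energy; a barrier by itself moves by 12.5 kcal/mol in the median, at least twice as far as a gap (0.5 kcal/mol); what is counted is what the change of the kind of energy does to a pair's gap, not the error of the harmonic treatment.

With 1.7 kcal/mol, the move of this pair's gap lies beyond the allowance of 1.0 kcal/mol; the order of the two is too close to call in electronic energy and called in free energy, with the bromo member the lower.

How often such an estimate holds was counted on some computed cases of the class; for further cases it may hold less often.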